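Which bonds have to be made and broken in `CC(=O)O[C:7](=[CH2:1])[CH-:2][N+:9]#[C:8]C>>CC(=O)O[C:7]1=[CH:2][N:9]=[C:8](C)[CH2:1]1`, and what barrier does this step carry?

The step drawn here, read from left to right, is a 1,5-electrocyclisation of a C-vinyl nitrile ylide.

One bond has to be made, C8-C1, and none of the bonds in the reactant has to be broken outright: the remaining work lies in the bond orders of C7-C1, C2-C7 and C8-N9. The reactant holds an open chain of five atoms in the sequence C1, C7, C2, N9, C8. C1 is a terminal methylene carbon with two hydrogens, joined by a double bond to C7. C7 bears the acetoxy group through the ester oxygen and is joined by a single bond to C2. C2 bears one hydrogen and the formal negative charge. N9 bears the formal positive charge, is joined by a single bond to C2 and by a triple bond to C8. C8 bears a methyl group, and its only other neighbour is N9. The two atoms that have to meet, C1 and C8, are the two ends of this chain.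

C8-C1 forms, and the chain closes. C7-C1 drops to a single bond. C2-C7 rises to a double bond. C8-N9 drops to a double bond. The acetoxy group and the methyl group take part in none of these changes. The product is an uncharged five-membered ring, made of C7, C2, N9, C8 and C1, in which C1 is a methylene carbon between C7 and C8, C7 bears the acetoxy group, C2 bears its hydrogen, and C8 bears the methyl group.

In this class one molecule passes through the saddle point; level, geometries and harmonic frequencies: B3LYP-D3(BJ)/def2-SVP; an ideal gas, 298.15 K, 1 atm; barriers count from the reactant at its lowest located minimum.

A Gibbs free energy of activation adds to the electronic barrier the changes in zero-point energy, thermal enthalpy and, times minus the temperature, entropy.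

In electronic energy 14.0 kcal/mol, in free energy 14.7 kcal/mol: this reaction's correction comes to +0.7 kcal/mol.

One molecule keeps its translation and nearly all its rotation: the entropy term alone comes to +1.6 kcal/mol.

66 reactions of the class are counted: their median correction is +0.7 kcal/mol, and four of five run from -0.2 kcal/mol to +1.0 kcal/mol; here it lies inside that range.

Adding 0.7 kcal/mol to the electronic barrier of each of these reactions gave the one in free energy to within 0.9 kcal/mol in at least four cases in five: the margin to keep.

Here: 14.0 kcal/mol plus 0.7 kcal/mol makes 14.7 kcal/mol, against 14.7 kcal/mol computed: 0.0 kcal/mol apart, inside the margin.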